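`C[S@@:9](=[O:3])[CH2:4][CH2:1]c1ccoc1`

Start with H1-O3, H1-C1 and C4-S9, the bonds to be made and broken in `C[S@@:9](=[O:3])[CH2:4][CH2:1]c1ccoc1>>C[S:9][OH:3].c1cc([CH:1]=[CH2:4])co1`. As drawn, from left to right, this step is a sulfoxide syn elimination.

What is the reactant? It is `C[S@@:9](=[O:3])[CH2:4][CH2:1]c1ccoc1`, one molecule, with no formal charge on any atom in the drawing. S9 carries three groups: a methyl group, the doubly bonded O3, and C4, and its configuration is drawn as defined. The chain on S9 has two carbons, C4 and C1. C4 is a methylene group joined to S9 and to C1. C1 is a methylene group as well: one of its two hydrogens is H1, and its remaining substituent is a furan ring.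

What does that ring look like? It has five atoms, four carbons and one oxygen, and it is joined to the chain through a ring carbon that is not bonded to the ring oxygen. That oxygen is a different atom from O3 and carries no label. No bond of the ring stands on the list of bonds that change.

And what is on the right of the arrow? Two molecules stand there. One is `C[S:9][OH:3]`: C4-S9 is lost, H1-O3 is the new bond, S9-O3 drops to a single bond, and S9 now bears the methyl group and O3, with no configuration drawn at sulfur. The other is `[CH2:4]=[CH:1]c1ccoc1`: H1-C1 is lost and C1-C4 rises to a double bond, so C1 now bears the furan ring and one hydrogen, and C4 is a methylene end.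

In this class one molecule passes through the saddle point; level, geometries and harmonic frequencies: B3LYP-D3(BJ)/def2-SVP, gas phase; both barriers count from the reactant at its lowest located minimum. Added here is the change in zero-point energy, the energy that a molecule's vibrations keep even at absolute zero. In electronic energy 24.1 kcal/mol, with zero-point energy 20.1 kcal/mol: this reaction's correction comes to -4.0 kcal/mol. 66 reactions counted for the class: a median correction of -4.0 kcal/mol, four in five between -4.3 kcal/mol and -3.6 kcal/mol. Among these reactions a correction of -4.0 kcal/mol brought the electronic barrier to the one with zero-point energy, within a margin of 0.4 kcal/mol, in at least four cases in five. 24.1 kcal/mol less 4.0 kcal/mol leaves 20.1 kcal/mol; computed: 20.1 kcal/mol; the gap, 0.0 kcal/mol, lies inside the margin. On the same geometries the more reliable ωB97M-V/def2-TZVP gives this step an electronic barrier of 35.4 kcal/mol.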